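Here is the step; keep your eye on it throughout. `[Rh+2:5]<-1<-2<-3<-4(<-[c]5([c]4(C)[c-]3([c]1([c]25C)C)C)C)([O:6]C(C)=[O:4])<-[n:2]1c(C)cccc1-c1nn2c([cH:1]1)CCCC2>>[Rh+2:5]<-1<-2<-3<-45(<-[n:2]6c(cccc6-c6nn7c([c:1]56)CCCC7)C)(<-[c]5(C)[c]1(C)[c-]4(C)[c]2(C)[c]53C)<-[O:6]=C([OH:4])C`

Behind both energies and geometries stands a neural network potential, OrbMol v2.

Now walk the starting structure from its far end. You begin in a saturated six-membered ring, which shares a nitrogen and a carbon with a pyrazole ring. On that pyrazole, C1 carries H1. The ring carbon beside C1 carries a pyridine ring, and the pyridine carries a methyl group on the carbon next to N2. From N2 you step onto Rh5. Arrows mark atoms through which ligands lend electrons to the metal, and neighbouring carbons with arrows are held side-on as one unit.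

What else sits on the metal? At the start Rh5 bears pentamethylcyclopentadienyl and acetate. Look at that acetate: O6 sits on Rh5, while O4 hangs free as its carbonyl oxygen.

Which atoms move? By the drawing, Rh5-C1 and H1-O4 form, and C1-H1 breaks.

What happens here is a carbon-hydrogen cleavage at rhodium in which a bound carboxylate takes the hydrogen.

In the end structure, Rh5, N2, the linking ring carbons and C1 make up a five-membered ring, and acetic acid stays on the metal through O6.

What does the drawing leave open? First, how far is C1 from Rh5? At the start C1 touches Rh5, though the drawing shows no bond. And the charge? The system bears a single positive charge overall, and no counterion was included. Where does the count begin? Opening the carboxylate chelate comes before this step and is not in the barrier.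

Now read the shape, point by point. At the saddle point Rh5-C1 measures 2.16 Å; it is 2.42 Å at the start and 2.04 Å at the end. C1-H1 runs from 1.08 Å at the start to 1.33 Å at the transition state. H1-O4 is 1.28 Å at the transition state and 1.00 Å at the end. At the transition state the angle C1-H1-O4 comes to 177°. On the metal, take the other atoms in turn. At the start Rh5-O6 is 2.06 Å, at the saddle point 2.11 Å, at the end 2.17 Å. The angle N2-Rh5-C1 is 78° in the transition state and 78° at the end. At the saddle point the angle O6-Rh5-C1 comes to 96°.

What about the energies? OrbMol v2 was fitted to ωB97M-V/def2-TZVPD, and a small network trained at this level on like steps corrected the electronic energies. Zero-point energy is left out of the electronic energies, while a hydrogen moves in this step.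

Barriers start from the first minimum, as gas-phase electronic energy.

From there you make a climb of 7.4 kcal/mol to the saddle point.

The barrier rests on a single initial conformer.

The step ends 2.2 kcal/mol below its start. That leaves a return barrier of 9.6 kcal/mol.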